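Two bonds to make: in `C[C:6]#[N+:8][O-:2].c1coc([C:5]#[N:4])n1>>C[c:6]1[n:8][o:2][c:5](-c2ncco2)[n:4]1`, C6-N4 and O2-C5 are new. No bond is drawn as breaking outright. C6-N8 and N4-C5 are both drawn as triple bonds on the left. On the right, both stand inside the new ring. I check the pieces of the left side. C6 carries the methyl group, N8 carries the formal plus charge, and O2 carries the formal minus charge. C5 is the cyano carbon, attached to a five-membered ring with one oxygen and one nitrogen. That ring stays as drawn. The new ring in the product has five atoms: C6, N8, O2, C5 and N4.

As drawn, from left to right, this step is a 1,3-dipolar cycloaddition of a nitrile oxide to a nitrile.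

Now the energy. One saddle point can carry several numbers, all correct. So I ask plainly. How high is the barrier in my reference setting? How far does it move with the level? How far does it move with the medium? Where does the step end?

I fix the convention now: energies are given in electronic energy at ωB97M-V/def2-TZVP//B3LYP-D3(BJ)/def2-SVP in the gas phase, unless something else is named, and a barrier is counted from the separated molecules. For this saddle point, I write down a 12.6 kcal/mol barrier in electronic energy above the separated molecules at ωB97M-V/def2-TZVP//B3LYP-D3(BJ)/def2-SVP in the gas phase.

Now I keep the geometries and change only the level. Side by side, the barrier in electronic energy above the separated molecules in the gas phase, always with the saddle point and the minima on both sides as optimised at B3LYP-D3(BJ)/def2-SVP, comes to 10.1 kcal/mol at B3LYP-D3(BJ)/def2-SVP, 15.8 kcal/mol at M06-2X/def2-TZVP, 9.9 kcal/mol at PBE0-D3(BJ)/def2-SVP, 14.6 kcal/mol at ωB97X-D/6-311+G(d,p) and 12.6 kcal/mol at ωB97M-V/def2-TZVP. I take the shifts one at a time. Going from B3LYP-D3(BJ)/def2-SVP to M06-2X/def2-TZVP//B3LYP-D3(BJ)/def2-SVP, in electronic energy in the gas phase, raises the barrier, counted from the separated molecules, by 5.7 kcal/mol. Next, going from B3LYP-D3(BJ)/def2-SVP to PBE0-D3(BJ)/def2-SVP//B3LYP-D3(BJ)/def2-SVP, in electronic energy in the gas phase, moves the barrier, counted from the separated molecules, by 0.2 kcal/mol, which counts as about the same. Then, going from B3LYP-D3(BJ)/def2-SVP to ωB97X-D/6-311+G(d,p)//B3LYP-D3(BJ)/def2-SVP, in electronic energy in the gas phase, raises the barrier, counted from the separated molecules, by 4.5 kcal/mol.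

My last question on the barrier: what does a continuum solvent do to it? I take one solvent with two models. Going from the gas phase to a conductor-like polarizable continuum model of acetonitrile at B3LYP-D3(BJ)/def2-SVP, in electronic energy, raises the barrier, counted from the separated molecules, by 2.6 kcal/mol. Beside that, going from the gas phase to the SMD (solvation model based on density) continuum model of acetonitrile at B3LYP-D3(BJ)/def2-SVP, in electronic energy, raises the barrier, counted from the separated molecules, by 2.1 kcal/mol. Then I take the second solvent, again with two models. Going from the gas phase to a conductor-like polarizable continuum model of toluene at B3LYP-D3(BJ)/def2-SVP, in electronic energy, raises the barrier, counted from the separated molecules, by 1.3 kcal/mol. Beside that, going from the gas phase to the SMD (solvation model based on density) continuum model of toluene at B3LYP-D3(BJ)/def2-SVP, in electronic energy, raises the barrier, counted from the separated molecules, by 1.5 kcal/mol.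

That leaves the end of the step, with the new ring closed. I note a -48.9 kcal/mol reaction energy in electronic energy between the minima at the two ends of the path at B3LYP-D3(BJ)/def2-SVP in the gas phase. I also note a -55.2 kcal/mol reaction energy in electronic energy between the minima at the two ends of the path at ωB97M-V/def2-TZVP//B3LYP-D3(BJ)/def2-SVP in the gas phase.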